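Student: In `C[C:1](=[CH2:8])[C:5](F)=[CH2:4].COC[CH:3]=[O:6]>>COC[C@H:3]1[CH2:8][C:1](C)=[C:5](F)[CH2:4][O:6]1`, has the new bond between the aldehyde carbon and the methylene end beside the methyl-bearing carbon come further at the transition state than the new bond from the aldehyde oxygen to the methylene end beside the fluorine-bearing carbon?

Tutor: As drawn, a diene with a methyl group and a fluorine on its inner carbons meets the aldehyde group of a methoxy-substituted aldehyde, and a six-membered ring with one oxygen closes. C8-C3 forms and C4-O6 forms. To name the two molecules, partner A is `[CH2:8]=[C:1](C)[C:5](=[CH2:4])F`, which bears C1, C4, C5 and C8, and partner B is `COC[CH:3]=[O:6]`, which bears C3 and O6. For the starting point of C8-C3, at the reactant end of the path the two partners lie side by side in one complex.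

In the order reactant end of the path, transition state, product end, the bonds that change have these Wiberg orders (IAO basis, at B3LYP-D3(BJ)/def2-SVP): C8-C3 0.01, 0.51, 0.99; C4-O6 0.01, 0.32, 0.98; C1-C5 1.04, 1.33, 1.79; C8-C1 1.85, 1.35, 1.01; C5-C4 1.84, 1.49, 1.00; C3-O6 1.92, 1.42, 0.95.

For the two new bonds of the ring, of the bonds that form or break, C8-C3, which forms, has come furthest at the transition state, 51% of its change in bond order, and C4-O6, which forms, least, 32%. The diene has to bring its methylene ends C8 and C4 round to the aldehyde group, and to reach its shape at the transition state partner A needs 25.2 kcal/mol of electronic energy and partner B 16.1 kcal/mol at B3LYP-D3(BJ)/def2-SVP in the gas phase: the larger part of the distortion is partner A's. Against that cost the calculation sets an electronic interaction energy of -23.4 kcal/mol between the two distorted partners at the transition state at B3LYP-D3(BJ)/def2-SVP in the gas phase.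

The IAO charges on the labelled atoms, at B3LYP-D3(BJ)/def2-SVP, in e, again at the reactant end of the path, the transition state and the product end: C8 -0.29, -0.28, -0.26; C1 0.01, 0.04, -0.04; C5 0.28, 0.24, 0.24; C4 -0.35, -0.19, -0.06; C3 0.28, 0.16, 0.10; O6 -0.38, -0.47, -0.40.

C3 is the aldehyde carbon, with the methoxymethyl group on one side and O6 on the other, and on the way to the transition state C3 has become more negative by 0.12 e: the largest such shift among the labelled atoms. C4 is the methylene end next to the fluorine-bearing C5, the carbon that bonds to the oxygen, and on the way to the transition state C4 has become more positive by 0.16 e: the largest such shift among the labelled atoms.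

Added up over the changing bonds that end at one atom, the Wiberg orders at the reactant end of the path, at the transition state and at the product end come to: C3 (C8-C3 and C3-O6): 1.93, 1.93, 1.94, the same within 0.10 at all three; C4 (C4-O6 and C5-C4): 1.85, 1.81, 1.98, at the transition state neither lowest nor highest by as much as 0.10.

For the endo approach, with six reacting atoms in the ring at the transition state, the calculation finds a barrier in electronic energy above the separated molecules at ωB97M-V/def2-TZVP//B3LYP-D3(BJ)/def2-SVP in the gas phase that comes to 23.8 kcal/mol.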